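`N/[CH:4]=[C:2](N)/[CH:1]=[N:3]\O`

Looking at the drawing as a synthetic chemist, I start with the groups: an amino group on C4, a second amino group on C2 and a hydroxyl group on N3, in `N/[CH:4]=[C:2](N)/[CH:1]=[N:3]\O>>N[CH:4]1[N:3](O)[CH:1]=[C:2]1N`. What is called its class here: steps of two public data sets, computed anew, whose bonds form, break and change in order between the same elements and in the same pattern as this one's.

The reactant is a neutral open-chain oxime with no ring. N3 is double-bonded to C1, and C1 carries one hydrogen. C1 is tied by a single bond to C2. C2 is double-bonded to C4, which carries one hydrogen beside its amino group. C2 has no hydrogen: its three partners are C1, C4 and the nitrogen of its amino group. So the backbone runs C4, C2, C1, N3, with a double bond at each end and a single bond between them, and C4 and N3 are the two end atoms that have to link up. Both amino groups and the hydroxyl group stay on the atoms that carry them in the drawing, and no hydrogen moves.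

One bond forms in this step, C4-N3, and no bond breaks. C2-C4 drops to a single bond, C2-C1 rises to a double bond, and C1-N3 drops to a single bond. At the saddle point, the reacting atoms form a ring of four atoms.

What is new in the product is a ring of four atoms, three carbons and one nitrogen, closed by C4-N3. C4 now has four single bonds, to N3, C2, its amino nitrogen and its hydrogen, and N3 has three, to C4, C1 and the oxygen of the hydroxyl group.

The geometries come from B3LYP-D3(BJ)/def2-SVP; the barriers, electronic energies in the gas phase, count from the minimum at the reactant end of the path. This step's barrier is 50.8 kcal/mol at B3LYP/def2-SVP and 50.4 kcal/mol at B3LYP-D3(BJ)/def2-SVP: it moves by -0.4 kcal/mol. Over 261 steps of the class, computed alike, that change has a median of -0.1 kcal/mol; its middle eight tenths run from -0.7 kcal/mol to +0.4 kcal/mol: this step lies inside that span. The class's median move, -0.1 kcal/mol, is small: what counts on a next step of this class computed alike is the allowance: the barrier at B3LYP/def2-SVP with the median added came within 0.6 kcal/mol of the barrier at B3LYP-D3(BJ)/def2-SVP in eight of ten or more of these steps. For this step too the sum came within the allowance: 50.7 kcal/mol, 0.3 kcal/mol from its barrier at B3LYP-D3(BJ)/def2-SVP; without the median added the miss is 0.4 kcal/mol; this step is one of the 261 steps counted.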